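`C[SiH:2](C)[CH2:7][CH:1]=[O:4]>>C[SiH:2](C)[O:4][CH:1]=[CH2:7]`

`COc1ccccc1[C:1](=[O:4])[CH2:7][SiH:2](C)C>>COc1ccccc1[C:1]([O:4][SiH:2](C)C)=[CH2:7]`

The two reactions drawn here belong to one class: read from left to right, each is a 1,3-shift of a silyl group from carbon to oxygen.

In both reactions the same chain of four atoms carries the change: Si2, C7, C1 and O4, joined in that sequence in the reactant. Si2 bears two methyl groups and one hydrogen and is bonded to the methylene carbon C7, which is joined to the carbonyl carbon C1; O4 is the carbonyl oxygen. The Si2-O4 bond forms and the Si2-C7 bond breaks. C7-C1 rises to a double bond, and C1-O4 drops to a single bond. The hydrogen member is an aldehyde, with a hydrogen on C1. The 2-methoxyphenyl member is an aryl ketone: C1 carries a benzene ring through one ring carbon, and the methoxy group stands on the adjacent ring carbon. This substituent on C1 is the one group changed from one member to the other. C1 is bonded directly to O4 and to C7, the two atoms that gain and lose a bond to Si2; as drawn, C1 itself neither gains nor loses a neighbouring atom. The products are dimethylsilyl enol ethers, with C7 as a terminal methylene end.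

Each structure is the one optimised at B3LYP-D3(BJ)/def2-SVP, whatever the level of its energy; for either member a barrier is the height above the reactant at its lowest located minimum; a gap is called only where it is larger than 1.0 kcal/mol; the numbers compared are electronic energies in the gas phase.

For the hydrogen member the barrier at M06-2X/def2-TZVP is 32.4 kcal/mol, for the 2-methoxyphenyl member it is 30.4 kcal/mol; between the two lies a gap of 2.0 kcal/mol, the 2-methoxyphenyl member being the lower.

The hydrogen member's barrier stands at 31.8 kcal/mol and the 2-methoxyphenyl member's at 29.7 kcal/mol at ωB97M-V/def2-TZVP: the two lie 2.1 kcal/mol apart, and the 2-methoxyphenyl member has the lower barrier.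

Between M06-2X/def2-TZVP and ωB97M-V/def2-TZVP the two barriers move by -0.6 kcal/mol (the hydrogen member) and -0.7 kcal/mol (the 2-methoxyphenyl member): the gap (the 2-methoxyphenyl member's barrier less the hydrogen member's) goes from -2.0 kcal/mol to -2.1 kcal/mol and so moves by 0.1 kcal/mol.

For the 196 pairs counted in this class, which 185 reactions make up, the median size of a barrier's move is 0.6 kcal/mol, that of a gap's move 0.2 kcal/mol; 0.5 kcal/mol or less is the move of eight gaps in ten; of the 126 pairs whose gap is called at M06-2X/def2-TZVP, the order at ωB97M-V/def2-TZVP is the same in 118, the reverse in none and too close to call in 8; this pair is one of those counted.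

Where a further pair of the class comes in, the estimate of the gap at ωB97M-V/def2-TZVP is the gap at M06-2X/def2-TZVP, to within 0.5 kcal/mol in eight cases of ten; against a gap's 0.2 kcal/mol, a barrier's own median move is 0.6 kcal/mol: twice as much or more; none of these numbers says how accurate either level is.

This pair's gap moves by 0.1 kcal/mol, within the allowance of 0.5 kcal/mol; the 2-methoxyphenyl member has the lower barrier at M06-2X/def2-TZVP and at ωB97M-V/def2-TZVP alike: the order holds.

How often such an estimate holds was counted on some computed cases of the class; for further cases it may hold less often.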